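For the step drawn as `COC(=O)[C:1]1=[CH:8][C@@H:4]2C(C)(C)C[C@H:5]1[O:6][C:7]2=O>>COC(=O)[C:1]1=[CH:5]CC(C)(C)[CH:4]=[CH:8]1.O=[C:7]=[O:6]`, which bonds change, in what sequence, and how high is the barrier?

C5 carries the lactone oxygen O6 and is bonded to C1, which bears the ester group. C4 carries the carbonyl carbon C7 and stands next to the carbon with two methyl groups, while a methylene group stands next to C5. C8 links C4 to C1, and C8-C1 is drawn as a double bond. The carbon ring of the reactant has six members. O6 and C7 make up the bridge across that ring.

Two bonds break, C4-C7 and C5-O6, and the bridge leaves as carbon dioxide. C4-C8 rises to a double bond, C1-C5 rises to a double bond, O6-C7 rises to a double bond, and C8-C1 drops to a single bond. As drawn, from left to right, this step is a retro-Diels-Alder loss of carbon dioxide from the bicyclic adduct of a 2-pyrone and an alkene.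

The forecaster reasoned that C5-O6 as a polar carbon-oxygen bond would lengthen first and furthest. It reasoned that stretching would place partial negative charge on O6 and partial positive charge on C5. The bridge carbonyl should delocalize the charge on O6 as in a carboxylate. The place of C5 beside the double bond should ease the positive charge. The forecaster expected C4-C7 to lag for want of such polar relief. The forecaster pictured a single-stage path with one concerted but unequal event. The forecaster judged that the transition state would lie roughly midway between reactant and products. The barrier should come from partly breaking a carbon-carbon and a carbon-oxygen sigma bond with compensation only once the diene had formed.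

For the energies that come next, the level is B3LYP-D3(BJ)/def2-SVP in the gas phase and the energies are given in electronic energy, unless something else is named; a barrier is counted from the minimum at the reactant end of the path. By bond order is meant the Wiberg bond order in the IAO basis.

Watch C4-C7 and C5-O6: 27% into the stretch of the path in which the bonds change, the electronic energy at B3LYP-D3(BJ)/def2-SVP in the gas phase stands at 23.3 kcal/mol above the minimum at the reactant end of the path; C4-C7 is 1.60 Å long (bond order 0.84), C5-O6 is 1.91 Å long (0.60).

Where does the transition state lie? The transition state comes at 51% of the stretch of the path in which the bonds change. The blind forecast that the transition state would be central holds: judged by how far the bond changes have come at the transition state, 55% on average (under 40% early, over 60% late), the transition state is central; the per cent of the stretch says where it lies on the way, which is another measure.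

How high is the barrier? The calculation gives a 37.6 kcal/mol barrier in electronic energy above the minimum at the reactant end of the path at ωB97M-V/def2-TZVP//B3LYP-D3(BJ)/def2-SVP in the gas phase. The path's own profile shows a 31.4 kcal/mol barrier in electronic energy above the minimum at the reactant end of the path at B3LYP-D3(BJ)/def2-SVP in the gas phase. The blind forecast of 30.0 kcal/mol for the barrier in electronic energy above the minimum at the reactant end of the path at B3LYP-D3(BJ)/def2-SVP in the gas phase came out 1.4 kcal/mol too low, which counts as a hit.

Do C4-C7 and C5-O6 change together or one after the other? C5-O6 reaches half of its change at 39% of the stretch of the path in which the bonds change, and C4-C7 reaches half of its change at 57% of that stretch. Turning to the sequence, the blind forecast that C5-O6 would change before C4-C7 along the path holds: along the path C5-O6 changes before C4-C7. The forecast that the path would run in one stage holds: the path runs in one stage.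

Return now to C4-C7 and C5-O6: 95% into the stretch of the path in which the bonds change, the electronic energy at B3LYP-D3(BJ)/def2-SVP in the gas phase stands at 12.7 kcal/mol above the minimum at the reactant end of the path; C4-C7 is 2.34 Å long (bond order 0.10), C5-O6 is 2.47 Å long (0.03). At 95% of that stretch the path is not yet at its end: the energy there lies 20.5 kcal/mol above the minimum at the product end of the path. The step comes with a -7.8 kcal/mol reaction energy in electronic energy between the minima at the two ends of the path at B3LYP-D3(BJ)/def2-SVP in the gas phase.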